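Question: how high is the barrier for the transfer of two hydrogen atoms from `CO` to `C/N=N\O`, and how does that number move when the level of theory is changed?

Answer. Start from the structures as drawn. In the labelled form `[OH:3][CH3:5]`, the oxygen O3 carries the hydrogen H3 and is joined to the carbon C5, which carries H5 beside two further hydrogens. In `C/[N:8]=[N:9]\O`, the two nitrogens N8 and N9 share a double bond; N8 bears a methyl group and N9 bears a hydroxyl group. The products are `C=O` and `CNNO`, and the whole step is `[OH:3][CH3:5].C/[N:8]=[N:9]\O>>[O:3]=[CH2:5].C[NH:8][NH:9]O`.

Which bonds must change can be read from the two sides. C5-H5 breaks and O3-H3 breaks. H5-N8 forms and H3-N9 forms. C5-O3 rises to a double bond, and N9-N8 drops to a single bond. Four atoms of the alcohol, namely H3, O3, C5 and H5, and the two nitrogens take part, so at the saddle point the reacting atoms form a ring of six atoms.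

The saddle point and the minima on both sides were optimised at B3LYP-D3(BJ)/def2-SVP, and every other level is a single point on those geometries. Three things are open. How high is the barrier at the geometry's own level? What does each of the other levels give for it? By how much does each of them move it?

For the convention of the energies, the level is B3LYP-D3(BJ)/def2-SVP in the gas phase and the energies are given in electronic energy, unless something else is named; a barrier is counted from the separated molecules. For the climb to the six-membered ring of reacting atoms, with the saddle point and the minima on both sides kept as optimised at B3LYP-D3(BJ)/def2-SVP, the barrier in electronic energy above the separated molecules in the gas phase comes to 39.9 kcal/mol at B3LYP/def2-SVP, 48.0 kcal/mol at M06-2X/def2-TZVP, 49.1 kcal/mol at ωB97M-V/def2-TZVP and 36.3 kcal/mol at B3LYP-D3(BJ)/def2-SVP.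

The reaction energies come next, level by level. The geometry's own level gives a reaction energy of 11.3 kcal/mol in electronic energy between the separate, relaxed molecules of the two sides at B3LYP-D3(BJ)/def2-SVP in the gas phase. With the dispersion term left out, the calculation gives a reaction energy of 11.6 kcal/mol in electronic energy between the separate, relaxed molecules of the two sides at B3LYP/def2-SVP//B3LYP-D3(BJ)/def2-SVP in the gas phase. The next functional yields a reaction energy of 12.7 kcal/mol in electronic energy between the separate, relaxed molecules of the two sides at M06-2X/def2-TZVP//B3LYP-D3(BJ)/def2-SVP in the gas phase. The remaining one yields a reaction energy of 12.0 kcal/mol in electronic energy between the separate, relaxed molecules of the two sides at ωB97M-V/def2-TZVP//B3LYP-D3(BJ)/def2-SVP in the gas phase.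

Now the shifts of the barrier against the geometry's own level, in the same order of levels. As for the dispersion term, at B3LYP-D3(BJ)/def2-SVP, in electronic energy, the D3(BJ) dispersion term lowers the barrier, counted from the separated molecules, by 3.6 kcal/mol. According to the calculation, going from B3LYP-D3(BJ)/def2-SVP to M06-2X/def2-TZVP//B3LYP-D3(BJ)/def2-SVP, in electronic energy in the gas phase, raises the barrier, counted from the separated molecules, by 11.7 kcal/mol. Likewise, going from B3LYP-D3(BJ)/def2-SVP to ωB97M-V/def2-TZVP//B3LYP-D3(BJ)/def2-SVP, in electronic energy in the gas phase, raises the barrier, counted from the separated molecules, by 12.8 kcal/mol.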